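The two paths share their starting skeleton and every bond change. Each begins at a five-membered ring ketone, `C[C@H:5]1[CH:3]=[C:2](c2ccc(Br)cc2)[CH2:9][C:4]1=[O:6]` on the Z-alkene path and `C[C@@H:5]1[CH:3]=[C:2](c2ccc(Br)cc2)[CH2:9][C:4]1=[O:6]` on the E-alkene path; the two drawings are mirror images, and either enantiomer can take either path. The labelled form `C[C@H:5]1[CH:3]=[C:2](c2ccc(Br)cc2)[CH2:9][C:4]1=[O:6]` makes the connections plain. C4 is the carbonyl carbon, with O6 on it, and it has two ring neighbours: C5, which bears the methyl group, and C9, a methylene carbon linking C4 to C2. C2 carries the bromophenyl group and is doubly bonded to C3, and C3 is joined to C5, so the ring runs C5, C3, C2, C9, C4 and counts five atoms.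

In both paths C5-C4 and C9-C4 break in the same step, and C4 leaves with O6 as carbon monoxide, `[C-:4]#[O+:6]`. What remains of the ring opens to a diene: C5-C3 rises to a double bond, C2-C9 rises to a double bond, and C3-C2 drops to a single bond, while in the carbon monoxide C4-O6 rises to a triple bond. The paths part at the geometry of the C5-C3 double bond: one ends at the Z-alkene `[CH2:9]=[C:2](/[CH:3]=[CH:5]\C)c1ccc(Br)cc1`, the other at the E-alkene `[CH2:9]=[C:2](/[CH:3]=[CH:5]/C)c1ccc(Br)cc1`. The two bonds that break differ as drawn, C5-C4 ending at a carbon with a methyl group and C9-C4 at a methylene carbon.

That leaves three open questions. How far has each of these bonds stretched at each transition state? How high is each barrier? And what sets the two transition states apart?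

In what follows, bond orders are Wiberg bond orders in the IAO basis and charges are IAO charges, at B3LYP-D3(BJ)/def2-SVP. Start with the Z-alkene path. Its optimised saddle point has C5-C4 at 2.13 Å and C9-C4 at 2.16 Å at the Z-alkene transition state. In terms of progress, at the Z-alkene transition state, C9-C4 and C5-C4 are about equally far along. Turning to the E-alkene path, C5-C4 at the E-alkene transition state, 2.19 Å, is longer than C9-C4, 2.05 Å. As to the place of the saddle point along each path, the transition state is central in both paths.

Now for the heights of the two saddle points, where the level is ωB97M-V/def2-TZVP//B3LYP-D3(BJ)/def2-SVP in the gas phase and the energies are given in electronic energy, unless something else is named; a barrier is counted from the reactant at its lowest located minimum. In the calculation, going from the Z-alkene path to the E-alkene path lowers the barrier in electronic energy above the reactant at its lowest located minimum at ωB97M-V/def2-TZVP//B3LYP-D3(BJ)/def2-SVP in the gas phase by 5.4 kcal/mol, from 60.2 kcal/mol to 54.8 kcal/mol. On that gap, the E-alkene path is favoured over the Z-alkene path, of the paths computed. A second pair of barriers comes from the geometry calculations, and the barrier in electronic energy above the reactant at its lowest located minimum at B3LYP-D3(BJ)/def2-SVP in the gas phase on the E-alkene path, 52.9 kcal/mol, is lower than that on the Z-alkene path, 58.0 kcal/mol. Both paths end at a diene and carbon monoxide, and the reaction energy in electronic energy between the separate, relaxed molecules of the two sides at ωB97M-V/def2-TZVP//B3LYP-D3(BJ)/def2-SVP in the gas phase on the E-alkene path, 24.7 kcal/mol, is lower than that on the Z-alkene path, 27.1 kcal/mol.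

What then sets the two transition states apart? Take the charges: the two paths are about the same in the charge on C5, the charge on C9 and the charge on C4, all at the transition state. Next come the two breaking bonds, one at a time. For the bond at C5, C5-C4 at the Z-alkene transition state, 2.13 Å, is shorter than that bond at the E-alkene transition state, 2.19 Å. For the bond at C9, C9-C4 at the Z-alkene transition state, 2.16 Å, is longer than that bond at the E-alkene transition state, 2.05 Å. Does the barrier go with the C9-C4 distance at the transition state?

In this pair the lower barrier in electronic energy above the reactant at its lowest located minimum at ωB97M-V/def2-TZVP//B3LYP-D3(BJ)/def2-SVP in the gas phase goes with the shorter C9-C4 distance at the transition state.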